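I start at the reactant end, with two molecules and every bond as drawn. The step is `[BH3-:9][NH3+:7].C1COC(C[CH:1]=[O:5])O1>>[BH2:9][NH2:7].C1COC(C[CH2:1][OH:5])O1`. As drawn, from left to right, this step is a transfer of two hydrogens from an amine borane to a carbonyl group.

I read the left side. `[BH3-:9][NH3+:7]` has boron B9 joined to nitrogen N7. B9 carries a formal minus charge and three hydrogens, one of them H9. N7 carries a formal plus charge and three hydrogens, one of them H7. The partner is `C1COC(C[CH:1]=[O:5])O1`. C1 and O5 make up the carbonyl group, and C1 keeps its own hydrogen. A methylene group stands on C1. That methylene group leads to a ring. The ring has five atoms, two of them oxygen. None of its bonds changes in this step.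

Now I compare the two sides atom by atom. H9 ends on carbon. H7 ends on oxygen. So H9-C1 and H7-O5 form. B9-H9 and H7-N7 break. C1-O5 drops to a single bond. That gives me four bonds to hydrogen to watch, and I commit to watching those. To watch them I use lengths and bond orders. By bond order is meant the Wiberg bond order in the IAO basis.

Four things are open. Where on the path does the transition state lie? How high is it? How do the four bonds to hydrogen stand against one another there? And in how many stages does the path run?

Energies come next, and I fix their meaning once. What follows is electronic energy at B3LYP-D3(BJ)/def2-SVP in the gas phase wherever nothing else is named, with each barrier counted from the complex of the two partners.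

I go to the saddle point and look at all four bonds to hydrogen, with H9 between boron and carbon and H7 between nitrogen and oxygen. 48% into the stretch of the path in which the bonds change, the electronic energy at B3LYP-D3(BJ)/def2-SVP in the gas phase stands at 11.4 kcal/mol above the complex of the two partners; H7-O5 is 1.38 Å long (bond order 0.28), H9-C1 is 1.36 Å long (0.45), H7-N7 is 1.14 Å long (0.61), B9-H9 is 1.38 Å long (0.49).

Now the place on the path. The transition state comes at 48% of the stretch of the path in which the bonds change, and judged by how far the bond changes have come, the transition state is central.

Now the height. The step has a barrier in electronic energy above the complex of the two partners at B3LYP-D3(BJ)/def2-SVP in the gas phase that comes to 11.4 kcal/mol. Beside it stands a barrier in electronic energy above the complex of the two partners at ωB97M-V/def2-TZVP//B3LYP-D3(BJ)/def2-SVP in the gas phase that comes to 15.1 kcal/mol.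

Now H9, the hydrogen moving from boron to carbon. At the transition state, B9-H9 and H9-C1 are about equally far along. Next H7, the hydrogen moving from nitrogen to oxygen. At the transition state, H7-O5 and H7-N7 are about equally far along. I cross over and set the boron side against the other hydrogen. At the transition state, B9-H9 is further along than H7-O5, and at the transition state, H7-N7 is less advanced than B9-H9.

I widen the view from the saddle point to the whole stretch. Where does each bond reach its midpoint? For the two bonds of H9, B9-H9 is half changed at 48% of the stretch of the path in which the bonds change, and H9-C1 is half changed at 49% of that stretch. For the two bonds of H7, H7-N7 is half changed at 54% of that stretch, and H7-O5 is half changed at 54% of that stretch.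

One question is left, the stages. The path runs in one stage.

I move on along the path and look at the same four bonds again. The new bonds to C1 and O5 are the ones I read now, then the old ones at boron and nitrogen. 75% into the stretch of the path in which the bonds change, the electronic energy at B3LYP-D3(BJ)/def2-SVP in the gas phase stands at 3.0 kcal/mol below the complex of the two partners; H7-O5 is 0.99 Å long (bond order 0.73), H9-C1 is 1.12 Å long (0.81), H7-N7 is 1.63 Å long (0.15), B9-H9 is 1.68 Å long (0.13). At 75% of that stretch the path is not yet at its end: the energy there lies 13.5 kcal/mol above the minimum at the product end of the path. The step has a reaction energy of -16.5 kcal/mol in electronic energy between the minima at the two ends of the path at B3LYP-D3(BJ)/def2-SVP in the gas phase.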